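`c1ccc([N-:6][N+:5]#[CH:3])cc1.CC(=O)N[CH:8]=[CH2:7]`

The bonds to be made are C3-C8 and N6-C7, in `c1ccc([N-:6][N+:5]#[CH:3])cc1.CC(=O)N[CH:8]=[CH2:7]>>CC(=O)N[C@@H:8]1[CH:3]=[N:5][N:6](c2ccccc2)[CH2:7]1`. No bond has to break outright. C8-C7 drops to a single bond, and C3-N5, drawn triple in the starting molecule, is drawn double in the product. The phenyl group stands on N6, and the acetylated nitrogen stands on C8. The formal charges drawn on N5 and N6 are gone in the product, which has a five-membered ring of C3, N5, N6, C7 and C8.

As drawn, from left to right, this step is a 1,3-dipolar cycloaddition of a nitrile imine to an alkene.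

At which level were the structures found? The saddle point and the minima on both sides were optimised at B3LYP-D3(BJ)/def2-SVP, and at the saddle point the reacting atoms form a ring of five atoms. Every other level in this text is a single point on those geometries.

How high is the barrier at the level of the geometry, and what is the energy of the whole step? Energies are given in electronic energy at B3LYP-D3(BJ)/def2-SVP in the gas phase and a barrier is counted from the separated molecules, unless something else is named. The saddle point stands at a 5.0 kcal/mol barrier in electronic energy above the separated molecules at B3LYP-D3(BJ)/def2-SVP in the gas phase. For the whole step, the calculation has a reaction energy of -59.6 kcal/mol in electronic energy between the separate, relaxed molecules of the two sides at B3LYP-D3(BJ)/def2-SVP in the gas phase.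

What happens to these two numbers if only the basis set is exchanged? The answer comes from B3LYP-D3(BJ)/def2-TZVP. Here the step has a 6.8 kcal/mol barrier in electronic energy above the separated molecules at B3LYP-D3(BJ)/def2-TZVP//B3LYP-D3(BJ)/def2-SVP in the gas phase. Its balance between the two sides is a reaction energy of -53.2 kcal/mol in electronic energy between the separate, relaxed molecules of the two sides at B3LYP-D3(BJ)/def2-TZVP//B3LYP-D3(BJ)/def2-SVP in the gas phase. Set against B3LYP-D3(BJ)/def2-SVP, B3LYP-D3(BJ)/def2-TZVP//B3LYP-D3(BJ)/def2-SVP raises the barrier, counted from the separated molecules, by 1.8 kcal/mol; both barriers are in electronic energy in the gas phase.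

Now keep the basis set of the geometry and take another functional: what does PBE0-D3(BJ)/def2-SVP give? The saddle point now stands at a 4.2 kcal/mol barrier in electronic energy above the separated molecules at PBE0-D3(BJ)/def2-SVP//B3LYP-D3(BJ)/def2-SVP in the gas phase. The two sides are separated by a reaction energy of -69.2 kcal/mol in electronic energy between the separate, relaxed molecules of the two sides at PBE0-D3(BJ)/def2-SVP//B3LYP-D3(BJ)/def2-SVP in the gas phase. Set against B3LYP-D3(BJ)/def2-SVP, PBE0-D3(BJ)/def2-SVP//B3LYP-D3(BJ)/def2-SVP moves the barrier, counted from the separated molecules, by 0.8 kcal/mol: the two values count as about the same; both barriers are in electronic energy in the gas phase.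

And what if that functional is paired with the basis set of the earlier single point? The computed barrier is then a 5.6 kcal/mol barrier in electronic energy above the separated molecules at PBE0-D3(BJ)/def2-TZVP//B3LYP-D3(BJ)/def2-SVP in the gas phase. The whole step comes to a reaction energy of -64.0 kcal/mol in electronic energy between the separate, relaxed molecules of the two sides at PBE0-D3(BJ)/def2-TZVP//B3LYP-D3(BJ)/def2-SVP in the gas phase. Set against B3LYP-D3(BJ)/def2-SVP, PBE0-D3(BJ)/def2-TZVP//B3LYP-D3(BJ)/def2-SVP moves the barrier, counted from the separated molecules, by 0.6 kcal/mol: the two values count as about the same; both barriers are in electronic energy in the gas phase.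

Two levels remain, each with a functional of its own. What does M06-2X/6-311+G(d,p) say of this saddle point? It places the step at a 7.0 kcal/mol barrier in electronic energy above the separated molecules at M06-2X/6-311+G(d,p)//B3LYP-D3(BJ)/def2-SVP in the gas phase. The balance of the two sides is a reaction energy of -63.8 kcal/mol in electronic energy between the separate, relaxed molecules of the two sides at M06-2X/6-311+G(d,p)//B3LYP-D3(BJ)/def2-SVP in the gas phase. Set against B3LYP-D3(BJ)/def2-SVP, M06-2X/6-311+G(d,p)//B3LYP-D3(BJ)/def2-SVP raises the barrier, counted from the separated molecules, by 2.0 kcal/mol; both barriers are in electronic energy in the gas phase.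

What, finally, does ωB97M-V/def2-TZVP say? The saddle point stands at a 7.8 kcal/mol barrier in electronic energy above the separated molecules at ωB97M-V/def2-TZVP//B3LYP-D3(BJ)/def2-SVP in the gas phase. For the whole step there is a reaction energy of -64.6 kcal/mol in electronic energy between the separate, relaxed molecules of the two sides at ωB97M-V/def2-TZVP//B3LYP-D3(BJ)/def2-SVP in the gas phase. Set against B3LYP-D3(BJ)/def2-SVP, ωB97M-V/def2-TZVP//B3LYP-D3(BJ)/def2-SVP raises the barrier, counted from the separated molecules, by 2.8 kcal/mol; both barriers are in electronic energy in the gas phase.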